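Bonds to make and break in `CC[C:8](CC=O)([CH2:9]C)[Se@:6](C)=[O:3]>>CC/[C:8](CC=O)=[CH:9]\C.C[Se:6][OH:3]`: H9-O3 forms, H9-C9 breaks, C8-Se6 breaks. Reading the drawing: C8 carries an ethyl group, the chain that ends in the aldehyde, Se6 and C9, while C9 carries a methyl group and H9. Se6 holds a methyl group and is doubly bonded to O3. O3 takes H9 off C9, selenium leaves C8, Se6-O3 drops to a single bond, and C9-C8 rises to a double bond. The products are the alkene `C/[CH:9]=[C:8](\CC)CC=O` and `C[Se:6][OH:3]`, where selenium, O3 and H9 end up in one small molecule.

As drawn, from left to right, this step is a selenoxide syn elimination.

The saddle point and the minima on both sides were optimised at B3LYP-D3(BJ)/def2-SVP in the gas phase. Every other level in these notes is a single point on those structures. Open questions for later me: how high is the barrier at the level that found the structures, on which side of zero does the reaction energy land, and how far does each number differ from level to level?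

Unless the sentence names something else, read every energy as electronic energy at B3LYP-D3(BJ)/def2-SVP in the gas phase and every barrier as measured from the reactant at its lowest located minimum.

Start with the level that found the structures, where the step has a barrier that comes to 17.0 kcal/mol above the reactant at its lowest located minimum, in electronic energy at B3LYP-D3(BJ)/def2-SVP in the gas phase. Between its two sides the calculation places a 0.6 kcal/mol reaction energy between the separate, relaxed molecules of the two sides, in electronic energy at B3LYP-D3(BJ)/def2-SVP in the gas phase.

Now the basis set. Holding the functional and changing the basis set brings in B3LYP-D3(BJ)/def2-TZVP. Here the step has a barrier that comes to 20.1 kcal/mol above the reactant at its lowest located minimum, in electronic energy at B3LYP-D3(BJ)/def2-TZVP//B3LYP-D3(BJ)/def2-SVP in the gas phase. Set against B3LYP-D3(BJ)/def2-SVP, B3LYP-D3(BJ)/def2-TZVP//B3LYP-D3(BJ)/def2-SVP raises the barrier, counted from the reactant at its lowest located minimum, by 3.1 kcal/mol; both barriers are in electronic energy in the gas phase. For the two sides, this single point supplies a -1.7 kcal/mol reaction energy between the separate, relaxed molecules of the two sides, in electronic energy at B3LYP-D3(BJ)/def2-TZVP//B3LYP-D3(BJ)/def2-SVP in the gas phase.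

Next, back to the basis set of the geometry's own level with another functional: PBE0-D3(BJ)/def2-SVP. The step now shows a barrier that comes to 18.8 kcal/mol above the reactant at its lowest located minimum, in electronic energy at PBE0-D3(BJ)/def2-SVP//B3LYP-D3(BJ)/def2-SVP in the gas phase. Set against B3LYP-D3(BJ)/def2-SVP, PBE0-D3(BJ)/def2-SVP//B3LYP-D3(BJ)/def2-SVP raises the barrier, counted from the reactant at its lowest located minimum, by 1.8 kcal/mol; both barriers are in electronic energy in the gas phase. Its entry for the two sides is a 3.7 kcal/mol reaction energy between the separate, relaxed molecules of the two sides, in electronic energy at PBE0-D3(BJ)/def2-SVP//B3LYP-D3(BJ)/def2-SVP in the gas phase.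

A third functional on that basis set is ωB97X-D/def2-SVP. Its single point yields a barrier that comes to 22.6 kcal/mol above the reactant at its lowest located minimum, in electronic energy at ωB97X-D/def2-SVP//B3LYP-D3(BJ)/def2-SVP in the gas phase. Set against B3LYP-D3(BJ)/def2-SVP, ωB97X-D/def2-SVP//B3LYP-D3(BJ)/def2-SVP raises the barrier, counted from the reactant at its lowest located minimum, by 5.6 kcal/mol; both barriers are in electronic energy in the gas phase. The two sides stand at a -0.7 kcal/mol reaction energy between the separate, relaxed molecules of the two sides, in electronic energy at ωB97X-D/def2-SVP//B3LYP-D3(BJ)/def2-SVP in the gas phase.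

Last, functional and basis set change at once. The step has a barrier that comes to 23.6 kcal/mol above the reactant at its lowest located minimum, in electronic energy at M06-2X/6-31G(d)//B3LYP-D3(BJ)/def2-SVP in the gas phase. Set against B3LYP-D3(BJ)/def2-SVP, M06-2X/6-31G(d)//B3LYP-D3(BJ)/def2-SVP raises the barrier, counted from the reactant at its lowest located minimum, by 6.6 kcal/mol; both barriers are in electronic energy in the gas phase. To close the list, the two sides carry a -0.1 kcal/mol reaction energy between the separate, relaxed molecules of the two sides, in electronic energy at M06-2X/6-31G(d)//B3LYP-D3(BJ)/def2-SVP in the gas phase.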